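I start at the reactant end, with every bond still as drawn. The molecule is `C/[CH:5]=[C:4](/N)[C@H:1](O)[CH:2]=O`. I read off the connections. C1 carries a hydroxyl group and a hydrogen. C1 is bonded to C2, the carbon of the aldehyde group. C1 is also bonded to C4, which bears the amino group. C4 is double-bonded to C5, and C5 carries a methyl group and a hydrogen.

Now the other end. The product is `C[C@H:5]([CH:2]=O)/[C:4](N)=[CH:1]/O`. Here the aldehyde carbon C2 sits on C5. That fixes the bookkeeping. C2-C5 forms. C1-C2 breaks. The whole aldehyde group moves from one end of the three-carbon unit C1, C4, C5 to the other end. The double bond moves the opposite way. C4-C5 drops to a single bond. C1-C4 rises to a double bond. The hydroxyl group stays on C1 and the amino group stays on C4. C5 becomes a stereocentre and C1 stops being one.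

I count the reacting atoms: C1, C2, C4, C5. At the transition state they form a ring of four atoms.

I write down what is open. Where on the path does the transition state lie? How do the two bonds to C2 stand there relative to each other? Does the path run through in one go or does it pause? How high is the barrier?

I need conventions before I take any number. On bonding, bond orders are Wiberg bond orders in the IAO basis and charges are IAO charges. On energies, barriers are counted from the minimum at the reactant end of the path; unless something else is named they are given in electronic energy, in the gas phase, at B3LYP-D3(BJ)/def2-SVP.

I walk the path now. I begin at the start of the stretch and look at C2, at its distance to C5 and at its bond to C1. The calculation finds that at 1% of the stretch of the path in which the bonds change the electronic energy at B3LYP-D3(BJ)/def2-SVP in the gas phase is 9.3 kcal/mol above the minimum at the reactant end of the path, with C2-C5 at 2.53 Å (bond order 0.10), C1-C2 at 1.55 Å (0.91).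

Next I want the position of the saddle point. In the computed path the transition state comes at 45% of the stretch of the path in which the bonds change. By a second measure, judged by how far the bond changes have come, the transition state is central.

What about the two bonds to C2 at that point? There, at the transition state, C1-C2 is less advanced than C2-C5. I can also pin each bond to its own midpoint. For the new bond, C2-C5 is half changed at 41% of the stretch of the path in which the bonds change. For the old one, C1-C2 is half changed at 51% of that stretch.

Does the path pause anywhere? As for its shape, the path runs in one stage.

I move on to the product side of the saddle point. I look again at the same two distances around C2. On that side, at 75% of the stretch of the path in which the bonds change the electronic energy at B3LYP-D3(BJ)/def2-SVP in the gas phase is 19.5 kcal/mol above the minimum at the reactant end of the path, with C2-C5 at 1.56 Å (bond order 0.92), C1-C2 at 2.24 Å (0.16).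

One question is left, the height of the top. The path's own top corresponds to a barrier of 40.7 kcal/mol in electronic energy above the minimum at the reactant end of the path at B3LYP-D3(BJ)/def2-SVP in the gas phase. The single-point check on the same geometries yields a barrier of 41.6 kcal/mol in electronic energy above the minimum at the reactant end of the path at ωB97M-V/def2-TZVP//B3LYP-D3(BJ)/def2-SVP in the gas phase.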